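`C[C:1](=O)[NH:6]/[C:4](N)=[CH:8]/C`

Notes for later, starting with the groups at the reacting atoms. C1 is the carbonyl carbon of an acetyl group, and that group sits on N6; N6 carries one hydrogen and is bonded to C4; C4 also bears an amino group; C8 bears one hydrogen and a methyl group. The step as drawn: `C[C:1](=O)[NH:6]/[C:4](N)=[CH:8]/C>>C[C:1](=O)[C@:4]1(N)[C@@H:8](C)[NH:6]1`. The steps classed with this one are steps that start from one molecule, taken from two public data sets and computed anew; they share one pattern of bonds with it: a carbon-carbon bond forms, a carbon-nitrogen bond forms, a carbon-nitrogen bond breaks and a carbon-carbon double bond becomes a single bond. Membership goes by the changing bonds and by which of them share an atom, not by what else the molecule bears; the largest member has 10 non-hydrogen atoms. The reactant is a single open-chain molecule, an amide with the double bond C4-C8 on its nitrogen, so C4 carries two nitrogens and C8 carries none. The acetyl group changes its place: N6-C1 breaks and C1-C4 forms, a shift from nitrogen to the neighbouring carbon. In the same step N6-C8 forms and C4-C8 drops to a single bond. New in the product is a three-membered ring of two carbons and one nitrogen, made up of C4, C8 and N6. The amide is gone: the carbonyl group is now a ketone on the ring carbon C4, next to the amino group, and N6 is a ring amine nitrogen. C4 and C8 are both drawn as stereocentres.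

Geometries from B3LYP-D3(BJ)/def2-SVP; on them electronic energies in the gas phase, barriers from the minimum at the reactant end of the path. This step's barrier is 89.2 kcal/mol at M06-2X/def2-TZVP and 88.3 kcal/mol at ωB97M-V/def2-TZVP: it moves by -0.9 kcal/mol. Among the 182 steps of its class computed alike the median move is -1.1 kcal/mol; between -2.2 kcal/mol and -0.2 kcal/mol lie eight of ten: this step lies inside that span. For a next step of this class computed alike: add the class's median to the barrier at M06-2X/def2-TZVP and allow for 1.1 kcal/mol: in eight of ten or more of these steps the sum lay that near the barrier at ωB97M-V/def2-TZVP. With nothing added this step's barriers at M06-2X/def2-TZVP and at ωB97M-V/def2-TZVP lie 0.9 kcal/mol apart; once the median is added the distance is 0.2 kcal/mol (the sum: 88.1 kcal/mol): within the allowance. This step is one of the 182 steps counted.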